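`CC(C)C/[CH:7]=[CH:6]/[O:2][CH2:8][C:3]#[CH:5]`

Notes to self on this one, so I can pick it up cold. Start at the reactant end of the path, where every bond stands as drawn. O2 is an ether oxygen with two carbons on it. On one side sits C6, doubly bonded to C7, and C7 carries the isobutyl chain and one hydrogen. On the other side sits the methylene carbon C8, joined to C3, and C3 is triply bonded to the terminal carbon C5, which has one hydrogen.

Written out, the step is `CC(C)C/[CH:7]=[CH:6]/[O:2][CH2:8][C:3]#[CH:5]>>CC(C)C[C@@H:7]([CH:5]=[C:3]=[CH2:8])[CH:6]=[O:2]`. As drawn, from left to right, this step is a propargyl Claisen-type [3,3]-sigmatropic rearrangement to an allene.

Now read the right side against the left. C7 is joined to C5 there, and O2 has parted from C8. So C7-C5 forms and O2-C8 breaks. C6-O2 rises to a double bond, and C6 is an aldehyde carbon in the drawn product, with O2 on C6 alone. C7-C6 drops to a single bond. C8-C3 rises to a double bond, and C3-C5, triple on the left, is a double bond on the right; C5, C3 and C8 are the allene. C7 ends with four different groups on it: the hydrogen, the isobutyl chain, C6 and C5. The isobutyl chain is drawn alike on both sides. The chain C7, C6, O2, C8, C3, C5 has six atoms, and at the transition state the reacting atoms form a ring of six atoms.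

For every number from here on, barriers are counted from the minimum at the reactant end of the path; unless something else is named they are given in electronic energy, in the gas phase, at B3LYP-D3(BJ)/def2-SVP. Also, the bond orders are of Wiberg's kind, in the IAO basis.

Take C7 and C5, then the O2-C8 bond, on the climb: at 24% of the stretch of the path in which the bonds change the electronic energy at B3LYP-D3(BJ)/def2-SVP in the gas phase is 21.4 kcal/mol above the minimum at the reactant end of the path, with C7-C5 at 2.35 Å (bond order 0.14), O2-C8 at 1.55 Å (0.80).

How high does the path go? In the calculation, the saddle point has a barrier of 25.7 kcal/mol in electronic energy above the minimum at the reactant end of the path at B3LYP-D3(BJ)/def2-SVP in the gas phase. Beside it stands a barrier of 29.9 kcal/mol in electronic energy above the minimum at the reactant end of the path at ωB97M-V/def2-TZVP//B3LYP-D3(BJ)/def2-SVP in the gas phase.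

Where does the transition state lie? The transition state lies at 42% of the stretch of the path in which the bonds change.

How much of the bond change has happened at that point? The two forming and breaking bonds have made 39% of their change in bond order at the transition state, on average: by that measure (under 40% early, over 60% late) it is early; where it lies on the way, in per cent of the stretch, is another measure. The path has a single stage.

Then C7-C5 and O2-C8 again: at 52% of the stretch of the path in which the bonds change the electronic energy at B3LYP-D3(BJ)/def2-SVP in the gas phase is 24.0 kcal/mol above the minimum at the reactant end of the path, with C7-C5 at 2.07 Å (bond order 0.48), O2-C8 at 1.89 Å (0.38).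

The point at 52% of that stretch is not the path's end: its energy stands 46.6 kcal/mol above the minimum at the product end of the path. The step has a reaction energy of -22.6 kcal/mol in electronic energy between the minima at the two ends of the path at B3LYP-D3(BJ)/def2-SVP in the gas phase.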